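`COCc1cccc[n:7]1.C=CC[CH2:6][Br:4]`

I read the drawing. A methoxymethyl group sits on the ring carbon next to N7. C6 is a methylene carbon that carries Br4, and one further methylene separates it from the vinyl group. The step as drawn is `COCc1cccc[n:7]1.C=CC[CH2:6][Br:4]>>C=CC[CH2:6][n+:7]1ccccc1COC.[Br-:4]`. The bond N7-C6 forms and C6-Br4 breaks. The right side has a positive charge on N7 and a free bromide ion. As drawn, from left to right, this step is a Menshutkin-type alkylation of an azine at nitrogen by an alkyl halide.

What would someone say from these structures alone? The forecaster reasoned that the vinyl group would be too remote to help or hinder at C6. The forecaster judged that the methoxymethyl group would get in the way at N7 and push the barrier up. It thought bromide would leave easily and would keep the barrier down. The forecaster thought the medium would stabilise the ions strongly. It argued that trading a carbon-bromine bond for a carbon-nitrogen bond with charge separation would temper the net gain. It expected the step to run downhill from neutral molecules to separate ions.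

I fix my terms now: the level is ωB97M-V/def2-TZVP//B3LYP-D3(BJ)/ma-def2-SVP (with p functions on hydrogen) in a conductor-like polarizable continuum model of acetonitrile and the energies are given in electronic energy, unless something else is named; a barrier is counted from the separated molecules; the geometries were optimised in that medium too.

How high is the saddle point? The calculation gives a barrier of 17.2 kcal/mol in electronic energy above the separated molecules at ωB97M-V/def2-TZVP//B3LYP-D3(BJ)/ma-def2-SVP (with p functions on hydrogen) in a conductor-like polarizable continuum model of acetonitrile. The blind forecast of 24.0 kcal/mol for the barrier in electronic energy above the separated molecules at ωB97M-V/def2-TZVP//B3LYP-D3(BJ)/ma-def2-SVP (with p functions on hydrogen) in a conductor-like polarizable continuum model of acetonitrile came out 6.8 kcal/mol too high.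

That is the bare number, and I go through the other kinds of energy one at a time. Zero-point energy is the energy that a molecule keeps in its vibrations even at absolute zero. With that term included, I write down a barrier of 17.6 kcal/mol in electronic energy with zero-point energy above the separated molecules at ωB97M-V/def2-TZVP//B3LYP-D3(BJ)/ma-def2-SVP (with p functions on hydrogen) in a conductor-like polarizable continuum model of acetonitrile. One kind on, I have a barrier of 17.9 kcal/mol in enthalpy above the separated molecules at ωB97M-V/def2-TZVP//B3LYP-D3(BJ)/ma-def2-SVP (with p functions on hydrogen) in a conductor-like polarizable continuum model of acetonitrile. Then comes the free energy, and I note a barrier of 28.8 kcal/mol in free energy (harmonic, 1 atm) above the separated molecules at ωB97M-V/def2-TZVP//B3LYP-D3(BJ)/ma-def2-SVP (with p functions on hydrogen) in a conductor-like polarizable continuum model of acetonitrile. The low modes are the next thing to change, and their treatment leaves me with a barrier of 30.5 kcal/mol in free energy (low modes after Grimme, 1 atm) above the separated molecules at ωB97M-V/def2-TZVP//B3LYP-D3(BJ)/ma-def2-SVP (with p functions on hydrogen) in a conductor-like polarizable continuum model of acetonitrile. The standard state comes after that. Moving it on the harmonic numbers gives a barrier of 26.9 kcal/mol in free energy (harmonic, 1 M) above the separated molecules at ωB97M-V/def2-TZVP//B3LYP-D3(BJ)/ma-def2-SVP (with p functions on hydrogen) in a conductor-like polarizable continuum model of acetonitrile. Changing both gives a barrier of 28.6 kcal/mol in free energy (low modes after Grimme, 1 M) above the separated molecules at ωB97M-V/def2-TZVP//B3LYP-D3(BJ)/ma-def2-SVP (with p functions on hydrogen) in a conductor-like polarizable continuum model of acetonitrile.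

Now I keep the geometries and swap the method. The barrier in electronic energy above the separated molecules in a conductor-like polarizable continuum model of acetonitrile, always with the saddle point and the minima on both sides as optimised at B3LYP-D3(BJ)/ma-def2-SVP (with p functions on hydrogen), comes to 11.2 kcal/mol at B3LYP-D3(BJ)/ma-def2-SVP (with p functions on hydrogen), 18.2 kcal/mol at M06-2X/def2-TZVP, 17.3 kcal/mol at ωB97X-D/def2-TZVP and 17.2 kcal/mol at ωB97M-V/def2-TZVP.

Where does the step lead? I note a reaction energy in electronic energy between the minima at the two ends of the path at ωB97M-V/def2-TZVP//B3LYP-D3(BJ)/ma-def2-SVP (with p functions on hydrogen) in a conductor-like polarizable continuum model of acetonitrile that comes to -18.0 kcal/mol. The geometry's own method gives a reaction energy in electronic energy between the minima at the two ends of the path at B3LYP-D3(BJ)/ma-def2-SVP (with p functions on hydrogen) in a conductor-like polarizable continuum model of acetonitrile that comes to -21.4 kcal/mol. I also have a reaction energy in electronic energy between the separate, relaxed molecules of the two sides at ωB97M-V/def2-TZVP//B3LYP-D3(BJ)/ma-def2-SVP (with p functions on hydrogen) in a conductor-like polarizable continuum model of acetonitrile that comes to -16.5 kcal/mol. The blind forecast of -10.0 kcal/mol for the reaction energy in electronic energy between the separate, relaxed molecules of the two sides at ωB97M-V/def2-TZVP//B3LYP-D3(BJ)/ma-def2-SVP (with p functions on hydrogen) in a conductor-like polarizable continuum model of acetonitrile came out 6.5 kcal/mol too high.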